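`CC1(C)O[CH:4](C)[C:7]1=O.[CH2:1]=[CH2:9]`

I start with the ring in which the bonds change. At the saddle point the reacting atoms C4, C1, C9 and C7 form a ring of four atoms. Let me trace how that comes about.

One molecule is `CC1(C)O[CH:4](C)[C:7]1=O`. It has a four-membered ring: an oxygen, C4 with its methyl group, the carbonyl carbon C7, and a carbon with two methyl groups. The other molecule is ethene, `[CH2:1]=[CH2:9]`.

The product is `CC1(C)O[CH:4](C)[CH2:1][CH2:9][C:7]1=O`, a six-membered ring. Ethene has been placed between C4 and C7. I go through the bonds one at a time. C4-C1 forms. C9-C7 forms. C4-C7 breaks. C9-C1 drops to a single bond. The oxygen, the carbonyl group and all three methyl groups stay where they are. That is the whole step: two carbons inserted into a ring bond.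

Now the questions. How high is the barrier for this insertion? And how far does the number depend on the level at which I ask? The saddle point and the minima on both sides were optimised at B3LYP-D3(BJ)/def2-SVP. Every other level is a single point on those geometries.

Before any energy, the convention: what follows is electronic energy at B3LYP-D3(BJ)/def2-SVP in the gas phase wherever nothing else is named, with each barrier counted from the separated molecules.

I begin with the geometry's own level, where the calculation finds a 58.5 kcal/mol barrier in electronic energy above the separated molecules at B3LYP-D3(BJ)/def2-SVP in the gas phase.

Next comes the closest name on my list. The single points there yield a 65.0 kcal/mol barrier in electronic energy above the separated molecules at B3LYP/def2-SVP//B3LYP-D3(BJ)/def2-SVP in the gas phase. I set the two side by side: at B3LYP-D3(BJ)/def2-SVP, in electronic energy, the D3(BJ) dispersion term lowers the barrier, counted from the separated molecules, by 6.5 kcal/mol.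

Then on to the next name. The single points there give a 59.4 kcal/mol barrier in electronic energy above the separated molecules at M06-2X/def2-TZVP//B3LYP-D3(BJ)/def2-SVP in the gas phase. Against the starting level, in electronic energy in the gas phase, the change from B3LYP-D3(BJ)/def2-SVP to M06-2X/def2-TZVP//B3LYP-D3(BJ)/def2-SVP moves the barrier, counted from the separated molecules, by 0.9 kcal/mol, which counts as about the same.

One level remains. What does it make of this same saddle point? The result is a 62.1 kcal/mol barrier in electronic energy above the separated molecules at ωB97M-V/def2-TZVP//B3LYP-D3(BJ)/def2-SVP in the gas phase. Set against where I started, in electronic energy in the gas phase, the change from B3LYP-D3(BJ)/def2-SVP to ωB97M-V/def2-TZVP//B3LYP-D3(BJ)/def2-SVP raises the barrier, counted from the separated molecules, by 3.6 kcal/mol.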